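`N#C[C:6]#[N+:5][O-:8].COC(=O)[C:3](Br)=[CH2:9]`

Trust the drawing only for what a drawing can tell. The ring in which the bonds change has five atoms: C6, N5 and O8 from `N#C[C:6]#[N+:5][O-:8]`, and C3 and C9 from `COC(=O)[C:3](Br)=[CH2:9]`. In the first partner C6 carries a cyano group and is triply bonded to N5, which bears a formal positive charge; O8 on N5 bears the negative one. In the second partner C3 carries a bromine atom and the methyl ester group, and C9 is the methylene end of the double bond. The product `COC(=O)[C@:3]1(Br)[C:6](C#N)=[N:5][O:8][CH2:9]1` has a five-membered ring made of these same atoms.

What must happen can be read from the two sides. C6-C3 forms. O8-C9 forms. The bond C3-C9 drops to a single bond, and the triple bond between C6 and N5 is drawn as a double bond in the product. The whole change is written as `N#C[C:6]#[N+:5][O-:8].COC(=O)[C:3](Br)=[CH2:9]>>COC(=O)[C@:3]1(Br)[C:6](C#N)=[N:5][O:8][CH2:9]1`.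

The drawing leaves several things open. Do the bonds change in one stage or in several? Where on the path does the transition state lie? How far has each of the two new bonds come there? How high is the climb?

A measure is needed for the bonds: by bond order is meant the Wiberg bond order in the IAO basis, by charge the IAO charge. A convention is needed for the energies too: barriers are counted from the complex of the two partners; unless something else is named they are given in electronic energy, in the gas phase, at B3LYP-D3(BJ)/def2-SVP.

The number of stages is the thing to settle at the outset, and the calculation finds that along the path the bonds change in one stage.

Now walk the path from the reactant end. The things to watch are the two gaps across which the partners meet, carbon to carbon and oxygen to carbon. On the way up, at 27% of the stretch of the path in which the bonds change the electronic energy at B3LYP-D3(BJ)/def2-SVP in the gas phase is 16.3 kcal/mol above the complex of the two partners, with C6-C3 at 2.33 Å (bond order 0.19), O8-C9 at 2.25 Å (0.21).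

Where is the top? In the computed path the transition state comes at 35% of the stretch of the path in which the bonds change. Judged by how far the bond changes have come, the transition state is early. And the two new bonds at that place? There O8-C9 and C6-C3 are about equally far along at the transition state.

Beyond the top, the same two distances and their bond orders are again what to look at, along with the energy. On the far side, at 52% of the stretch of the path in which the bonds change the electronic energy at B3LYP-D3(BJ)/def2-SVP in the gas phase is 13.0 kcal/mol above the complex of the two partners, with C6-C3 at 2.04 Å (bond order 0.51), O8-C9 at 2.03 Å (0.48).

Where does each new bond reach its midpoint? For the carbon-carbon bond, C6-C3 is half changed at 51% of the stretch of the path in which the bonds change. For the oxygen-carbon bond, O8-C9 is half changed at 50% of that stretch.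

There remains the height of the climb. The path's own top corresponds to a barrier in electronic energy above the complex of the two partners at B3LYP-D3(BJ)/def2-SVP in the gas phase that comes to 17.1 kcal/mol. Does that height depend on the method that produced the geometry? A second energy evaluation on the same structures yields a barrier in electronic energy above the complex of the two partners at ωB97M-V/def2-TZVP//B3LYP-D3(BJ)/def2-SVP in the gas phase that comes to 18.5 kcal/mol.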